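`C[S@@:6](=[O:8])[CH2:9][CH2:7]C=O>>C[S:6][OH:8].O=C[CH:7]=[CH2:9]`

`C[S@:6](=[O:8])[CH2:9][CH2:7]C1CC1>>C[S:6][OH:8].C1CC1[CH:7]=[CH2:9]`

One class holds both reactions shown: taken from left to right as drawn, either one is a sulfoxide syn elimination.

One group is swapped between these two structures: the formyl member has a formyl group on C7, and the cyclopropyl member has a cyclopropyl ring there. On the left of each reaction stands a single sulfoxide: sulfur S6 bears a methyl group and oxygen O8, and is joined through the methylene carbon C9 to C7, which holds H7 and the varied group. On the right of each stand two molecules. One is a small sulfur compound with S6 bound to O8 and the former H7 on O8. The other is an alkene built on C7 and C9. In both members, H7-O8 forms, H7-C7 and C9-S6 break, S6-O8 drops to a single bond, and C7-C9 rises to a double bond. The varied group sits on C7, an atom whose bonds change, on the left-hand side; on the right-hand side it sits on C7 as well, at one end of the new double bond.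

Lower means more negative or less positive, and a lower member is named only where the two differ by more than 1.0 kcal/mol; one definition serves both members: right-hand side less left-hand side, taken between the separate, relaxed molecules of the two sides; neither the kind of energy nor the level changes: each number is an electronic reaction energy at B3LYP-D3(BJ)/def2-SVP; in the solvent model no structure is relaxed again: reactants and products stand as optimised in the gas phase.

The formyl member's reaction energy in the gas phase amounts to 11.4 kcal/mol, the cyclopropyl member's to 10.2 kcal/mol: the cyclopropyl member is lower in reaction energy by 1.2 kcal/mol.

The reaction energies in a conductor-like polarizable continuum model of acetonitrile are 10.9 kcal/mol (the formyl member) and 11.7 kcal/mol (the cyclopropyl member); neither is named as the lower, since 0.8 kcal/mol is too close to call.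

The difference, the cyclopropyl member's reaction energy less the formyl member's, is what a formal exchange would cost or give: the cyclopropyl member's reaction forwards together with the formyl member's backwards.

The step from the gas phase to the conductor-like model of acetonitrile changes the reaction energy of the formyl member by -0.5 kcal/mol and that of the cyclopropyl member by +1.5 kcal/mol; that takes the difference from -1.2 kcal/mol to +0.8 kcal/mol: a change of 2.0 kcal/mol.

Within the class (80 counted pairs from 76 reactions), the median sizes are 0.8 kcal/mol for the shift of a reaction energy and 0.9 kcal/mol for the change of a difference; in eight pairs out of ten the change stays at 1.9 kcal/mol or less; 46 pairs can be ranked in the gas phase, and in the conductor-like model of acetonitrile the ranking is unchanged in 37, reversed in none and lost, as too close, in 9; the pairs counted for the class include this pair.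

In the case of one more pair from this class, take the difference as it stands in the gas phase and use that value in the conductor-like model of acetonitrile: eight pairs out of ten stay within 1.9 kcal/mol; the lower member stays the lower in 37 of 46 pairs that can be ranked; in this class one reaction energy alone shifts no more than a difference changes: 0.8 kcal/mol against 0.9 kcal/mol in the median; agreement between the two settings is counted; the accuracy of the continuum model is a separate matter.

For this pair the rule is off by 2.0 kcal/mol, a miss outside the 1.9 kcal/mol that covers eight pairs in ten; the cyclopropyl member lies lower in the gas phase, while in the conductor-like model of acetonitrile no lower member can be named.

How often such an estimate holds was counted on some computed cases of the class; for further cases it may hold less often.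

B3LYP-D3(BJ)/def2-SVP puts the gas-phase reaction energies too low: on the same geometries ωB97M-V/def2-TZVP gives +17.4 kcal/mol for the formyl member and +18.1 kcal/mol for the cyclopropyl member. By those values the two reaction energies are too close to rank. In acetonitrile, by the same solvent shifts as above, they become +16.9 kcal/mol for the formyl member and +19.6 kcal/mol for the cyclopropyl member, so there the formyl member has the lower reaction energy.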